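The forecaster pictured a diene folding up on itself. Its first thought was that the two ends of the chain would join while the double bonds rearranged in a single motion.

What do the drawn structures say? The reactant is `C[C:5](=[C:6](\N)O)/[CH:8]=[CH:2]/N` and the product is `C[C:5]1=[CH:8][CH:2](N)[C:6]1(N)O`. A new bond C6-C2 forms and closes a ring of four carbon atoms. C6-C5 drops to a single bond, C5-C8 rises to a double bond, and C8-C2 drops to a single bond. C6 bears an amino group and a hydroxyl group, C2 bears an amino group, and C5 bears the methyl group.

Where on the path should the saddle point lie? The forecaster reasoned that the lone pairs on the end carbons would conjugate with the open chain and steady the reactant. It reasoned that this conjugation would be lost once C6 became a saturated ring carbon. The forecaster concluded that the closure should cost energy, and it inferred that the transition state would be late.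

How high should the climb be? The forecaster judged that closing a diene to a four-membered ring would be costly in itself. It thought that the substituents at the closing carbons would give no relief, and it expected the lost conjugation to add something on top.

How long should the forming bond be at the top? The forecaster assumed a separation typical of closures of this kind. It expected the late character to pull the value toward the short side.

Now the calculation. About the course of the change, along the path the bonds change in one stage. At the top of the path the calculation gives C6-C2 measuring 2.19 Å at the transition state, with a single imaginary frequency of 415i cm-1. At the far end it gives C6-C2 measuring 1.60 Å at the product end of the path.

How far has the bonding changed at the saddle point? A word on the quantities: the charges are IAO charges and the bond orders are of Wiberg's kind, in the IAO basis. The calculation gives a C6-C2 bond order of 0.41 at the transition state, and C6-C2 stands at 44% of its change in bond order. Around the ring it finds a C6-C5 bond order of 1.24, a C5-C8 bond order of 1.55 and a C8-C2 bond order of 1.28.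

Does charge move between the two ends? The calculation gives a charge of 0.30 e on C6 at the reactant end of the path and a charge of -0.06 e on C2. At the top it gives a charge of 0.23 e on C6 at the transition state and a charge of -0.04 e on C2.

What does the closure cost? On the convention: what follows is electronic energy at B3LYP-D3(BJ)/def2-SVP in the gas phase wherever nothing else is named, with each barrier counted from the minimum at the reactant end of the path. The calculation gives a barrier of 42.1 kcal/mol in electronic energy above the minimum at the reactant end of the path at B3LYP-D3(BJ)/def2-SVP in the gas phase. For the whole step it gives a reaction energy of 16.7 kcal/mol in electronic energy between the minima at the two ends of the path at B3LYP-D3(BJ)/def2-SVP in the gas phase.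

The verdicts come item by item. On the barrier: the blind forecast of 40.0 kcal/mol for the barrier in electronic energy above the minimum at the reactant end of the path at B3LYP-D3(BJ)/def2-SVP in the gas phase came out 2.1 kcal/mol too low. On the place of the saddle point: the blind forecast that the transition state would be late does not hold: the saddle point is central. On the forming bond: the blind forecast of 2.12 Å for C6-C2 at the transition state came out 0.07 Å too short, which counts as a hit.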